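The ring on the left of `Fc1ccccc1[C:10]1=[C:1](Cl)[C:3](=[O:5])[C:4](=[O:7])[O:8]1>>[O+:7]#[C-:4].Fc1ccccc1[C:10](=[O:8])[C:1](Cl)=[C:3]=[O:5]` has five members. O8 links C10 to C4. C4 carries the carbonyl oxygen O7, and its neighbour C3 carries the carbonyl oxygen O5. C1 carries the chlorine, C10 carries the fluorophenyl group, and a double bond joins C1 and C10.

What must change? Comparing the two sides, O8-C4 breaks and C4-C3 breaks, so the ring opens and C4 leaves with O7. O8-C10 rises to a double bond, C3-C1 rises to a double bond, C4-O7 rises to a triple bond, and C1-C10 drops to a single bond. As drawn, from left to right, this step is a loss of carbon monoxide from a furan-2,3-dione to an alpha-oxoketene.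

How high is the barrier of this step, and is it one number at all? Which kind of energy is being quoted, and at which level? Unless something else is named, an energy here is an electronic energy at ωB97M-V/def2-TZVP on geometries from B3LYP-D3(BJ)/def2-SVP in the gas phase, and a barrier is counted from the reactant at its lowest located minimum. The calculation finds a barrier in electronic energy above the reactant at its lowest located minimum at ωB97M-V/def2-TZVP//B3LYP-D3(BJ)/def2-SVP in the gas phase that comes to 31.2 kcal/mol for this step.

What becomes of that number when the bare electronic energy gives way to other kinds of energy? The zero-point correction brings a barrier in electronic energy with zero-point energy above the reactant at its lowest located minimum at ωB97M-V/def2-TZVP//B3LYP-D3(BJ)/def2-SVP in the gas phase that comes to 28.3 kcal/mol. Enthalpy comes next, with a barrier in enthalpy above the reactant at its lowest located minimum at ωB97M-V/def2-TZVP//B3LYP-D3(BJ)/def2-SVP in the gas phase that comes to 29.1 kcal/mol.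

The free energy of activation is the gap in free energy between the transition state and the reactant, the quantity that enters the rate constant of the step. The harmonic treatment gives a barrier in free energy (harmonic, 1 atm) above the reactant at its lowest located minimum at ωB97M-V/def2-TZVP//B3LYP-D3(BJ)/def2-SVP in the gas phase that comes to 26.9 kcal/mol. Low modes treated after Grimme give a barrier in free energy (low modes after Grimme, 1 atm) above the reactant at its lowest located minimum at ωB97M-V/def2-TZVP//B3LYP-D3(BJ)/def2-SVP in the gas phase that comes to 27.4 kcal/mol.

Does the standard state move these two? The harmonic treatment now gives a barrier in free energy (harmonic, 1 M) above the reactant at its lowest located minimum at ωB97M-V/def2-TZVP//B3LYP-D3(BJ)/def2-SVP in the gas phase that comes to 26.9 kcal/mol. The treatment after Grimme gives a barrier in free energy (low modes after Grimme, 1 M) above the reactant at its lowest located minimum at ωB97M-V/def2-TZVP//B3LYP-D3(BJ)/def2-SVP in the gas phase that comes to 27.4 kcal/mol. Going from electronic energy to free energy (low modes after Grimme, 1 M) at B3LYP-D3(BJ)/def2-SVP in the gas phase lowers the barrier, counted from the reactant at its lowest located minimum, by 3.9 kcal/mol.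

Now the level. Keep the geometries, change the functional and the basis set: what does each level give? The barrier in electronic energy above the reactant at its lowest located minimum in the gas phase, always with the saddle point and the minima on both sides as optimised at B3LYP-D3(BJ)/def2-SVP, comes to 32.6 kcal/mol at B3LYP-D3(BJ)/def2-SVP, 35.1 kcal/mol at M06-2X/6-31G(d), 32.8 kcal/mol at M06-2X/def2-TZVP, 33.6 kcal/mol at ωB97X-D/def2-TZVP and 31.2 kcal/mol at ωB97M-V/def2-TZVP. Level by level, set against B3LYP-D3(BJ)/def2-SVP, M06-2X/6-31G(d)//B3LYP-D3(BJ)/def2-SVP raises the barrier, counted from the reactant at its lowest located minimum, by 2.5 kcal/mol, both in electronic energy in the gas phase. Next, set against B3LYP-D3(BJ)/def2-SVP, M06-2X/def2-TZVP//B3LYP-D3(BJ)/def2-SVP moves the barrier, counted from the reactant at its lowest located minimum, by 0.3 kcal/mol, which counts as about the same, both in electronic energy in the gas phase. Finally, set against B3LYP-D3(BJ)/def2-SVP, ωB97X-D/def2-TZVP//B3LYP-D3(BJ)/def2-SVP raises the barrier, counted from the reactant at its lowest located minimum, by 1.1 kcal/mol, both in electronic energy in the gas phase.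

Where does the step lead? The path shows a reaction energy of 23.7 kcal/mol in electronic energy between the minima at the two ends of the path at B3LYP-D3(BJ)/def2-SVP in the gas phase. The step shows a reaction energy of 16.8 kcal/mol in electronic energy between the minima at the two ends of the path at ωB97M-V/def2-TZVP//B3LYP-D3(BJ)/def2-SVP in the gas phase.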